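`C[C:9]([CH:6]=[CH2:7])=[CH2:1].O=C(C(F)(F)F)[CH:3]=[CH2:4]`

Pair to keep straight: one cycloaddition, one group changed. C3 carries the trifluoromethyl ketone in `[CH2:4]=[CH:3]C(=O)C(F)(F)F`, and C4 beside it is a bare methylene end. The diene is `[CH2:7]=[CH:6][C:9](=[CH2:1])C` in the methyl member and `[CH2:7]=[CH:6][C:9](=[CH2:1])Br` in the bromo member. C9 carries the methyl or the bromine, and its neighbours in the diene are C1 and C6. The methyl case as drawn: `C[C:9]([CH:6]=[CH2:7])=[CH2:1].O=C(C(F)(F)F)[CH:3]=[CH2:4]>>C[C:9]1=[CH:6][CH2:7][CH2:4][C@@H:3](C(=O)C(F)(F)F)[CH2:1]1`. C7-C4 and C1-C3 form, closing a ring of six atoms. C6-C9 rises to a double bond, while C7-C6, C9-C1 and C4-C3 drop to single bonds. C9 itself makes neither new bond; it sits next to C1, which forms one.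

The forecaster pictured a diene supplying electrons to this ketone. The forecaster reasoned that the trifluoromethyl ketone would pull hard on the C3-C4 double bond and that a richer diene would mean a lower barrier. It reasoned that methyl on C9 would push density toward the diene ends, C1 especially. It reasoned that bromine on C9 would pull density through the sigma framework and give back only weakly. The forecaster thought the methyl push would help only in part because C1 would attach to C3 and not to the more electrophilic C4. The forecaster expected the methyl member to have the lower barrier and put a figure on the gap.

Energies from here on: barriers are counted from the separated molecules; unless something else is named they are given in electronic energy, in the gas phase, at ωB97M-V/def2-TZVP//B3LYP-D3(BJ)/def2-SVP. The blind forecast that the methyl member would have the lower barrier holds: the barrier in electronic energy above the separated molecules at ωB97M-V/def2-TZVP//B3LYP-D3(BJ)/def2-SVP in the gas phase for the methyl member, 11.4 kcal/mol, is lower than that for the bromo member, 13.7 kcal/mol. Size of the gap: the blind forecast of 1.5 kcal/mol for the gap by which the methyl member would lie below the other, both barriers taken in electronic energy above the separated molecules at ωB97M-V/def2-TZVP//B3LYP-D3(BJ)/def2-SVP in the gas phase, came out 0.8 kcal/mol too small, which counts as a hit. Going from methyl to bromo, the barrier in electronic energy above the separated molecules at ωB97M-V/def2-TZVP//B3LYP-D3(BJ)/def2-SVP in the gas phase of the bromo member lies 2.3 kcal/mol above that of the methyl member.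

Now the transition states, each with a six-atom ring of reacting atoms, endo and with the ketone carbonyl s-cis to the C3-C4 double bond. For these, charges are IAO charges and bond orders are Wiberg bond orders in the IAO basis, at B3LYP-D3(BJ)/def2-SVP. The group stands on C9, next to C1. The bond to ask about is C1-C3. Here C1-C3 at the transition state of the bromo member, 2.60 Å, is shorter than that bond at the transition state of the methyl member, 2.70 Å. The other forming bond shows a C7-C4 distance of 2.01 Å at the transition state of the methyl member and a C7-C4 distance of 2.04 Å at the transition state of the bromo member. Within each member, at the transition state of the methyl member, C1-C3 is less advanced than C7-C4, and C7-C4 is further along than C1-C3 at the transition state of the bromo member. On the position along the path, the transition state is early in both members. On the four carbons that form the new bonds, the two members are about the same in the charge on C7, the charge on C1, the charge on C4 and the charge on C3, all at the transition state.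

Where the step ends, the reaction energy in electronic energy between the separate, relaxed molecules of the two sides at ωB97M-V/def2-TZVP//B3LYP-D3(BJ)/def2-SVP in the gas phase for the methyl member, -47.2 kcal/mol, and that for the bromo member, -47.7 kcal/mol, are about the same. A second pair of barriers for the notes: the barrier in electronic energy above the separated molecules at B3LYP-D3(BJ)/def2-SVP in the gas phase for the bromo member, 6.1 kcal/mol, is higher than that for the methyl member, 3.0 kcal/mol.

And the C1-C3 distance at the transition state, does it go along with the barrier?

In this pair the lower barrier in electronic energy above the separated molecules at ωB97M-V/def2-TZVP//B3LYP-D3(BJ)/def2-SVP in the gas phase goes with the longer C1-C3 distance at the transition state.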